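The forecaster thought at once of a ring: the reacting atoms of `O=C[C@@H:2]([O:9][CH3:3])[CH3:8]` would close a six-membered loop. Read off the drawn structures, the ring of the reacting atoms runs H3, C3, O9, C2, C8, H8. The whole change is `O=C[C@@H:2]([O:9][CH3:3])[CH3:8]>>[O:9]=[CH2:3].O=C[CH:2]=[CH2:8].[H][H]`. H3-H8 forms. C8-H8, O9-C2 and C3-H3 break. C3-O9 rises to a double bond, and C2-C8 rises to a double bond as well.

How high would the barrier be? The forecaster reasoned that taking dihydrogen out of two carbon-hydrogen bonds should be intrinsically difficult. It reasoned that neither hydrogen would be acidic or strongly hydridic, and that two strong bonds should have to stretch before the new bond between the hydrogens could pay anything back. The forecaster pictured H3 as a hydride pushed out by a lone pair on O9, and it pictured H8 as the proton. The forecaster argued that the formyl group on C2 would work against cationic character there, so the cleavage of O9-C2 should get little help. It expected the functional to bring the barrier down a little.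

What would the bonds look like at the saddle point? The forecaster expected O9-C2 to be substantially broken, with a formaldehyde-like unit that would hand H3 over to H8. The forecaster expected C8-H8 to be only moderately stretched, since the proton-like transfer should be less advanced than the carbon-oxygen cleavage.

Where would the transition state stand between the two sides? The forecaster reasoned that the products should lie above the reactant, so the structure would lean toward the product side.

The saddle point and the energies at B97-D3/def2-mSVP are those of the data set of Grambow, Pattanaik and Green: electronic energies with zero-point energy in the gas phase, each side as the set optimised it, the molecules of a side together as one complex. The set checked that the motion of the imaginary mode fits the bonds that change and reports no path followed down from the saddle point. Bond orders (Wiberg, IAO basis) and IAO charges are ours, at B3LYP-D3(BJ)/def2-SVP on the set's geometries, as is any energy named at that level.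

How long is the carbon-oxygen bond? The optimised structures have O9-C2 measuring 1.42 Å in the reactant and O9-C2 measuring 2.25 Å at the transition state. On this distance: the forecast of 2.00 Å for O9-C2 was 0.25 Å too short.

What of the bond from C8 to its hydrogen? The calculation finds C8-H8 measuring 1.10 Å in the reactant and C8-H8 measuring 1.46 Å at the transition state. The forecast of 1.35 Å for C8-H8 was 0.11 Å too short, which counts as a hit.

And the other two bonds to hydrogen? The partner on the methoxy side appears as C3-H3 measuring 1.49 Å, and between the two hydrogens the saddle point has H3-H8 measuring 0.90 Å. For the same pair the product side shows H3-H8 measuring 0.75 Å in the products' complex.

How far has each bond come? In terms of bond order, O9-C2 has made 75% of its change in bond order at the transition state, and H3-H8 has made 51% of its change in bond order. For the two carbon-hydrogen bonds, C3-H3 and C8-H8 are about equally far along at the transition state. The two bonds of the heavy-atom frame that change their order appear as C2-C8 with a bond order of 1.52 at the transition state and C3-O9 with a bond order of 1.58. Over the set, on average the four forming and breaking bonds stand at 63% of their change in bond order. As to the place of the saddle point between the two sides, the blind forecast that the transition state would be late holds: this is a late transition state.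

How do the energies come out? Between the two sides the computed balance is a reaction energy of 25.6 kcal/mol. For the back reaction there is a 30.3 kcal/mol reverse barrier above the products' complex. In the forward direction the saddle point means a barrier above the reactant that comes to 55.9 kcal/mol. For this height, the blind forecast of 85.0 kcal/mol for the barrier was 29.1 kcal/mol too high.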